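Let us start where the forecaster started, with nothing but the two drawings on the board. To name the players: partner A is `Br[c:2]1[cH:4][cH:1]o[cH:5]1`, which bears C1, C2, C4 and C5, and partner B is `O=C1C=CC(=O)[C:8](F)=[CH:7]1`, which bears C7 and C8. The five-membered ring of partner A carries a bromine on C2, and its oxygen sits between C1 and C5. Partner B is a six-membered ring with two carbonyl groups, a fluorine on C8 and a hydrogen on C7. The whole change reads `Br[c:2]1[cH:4][cH:1]o[cH:5]1.O=C1C=CC(=O)[CH:7]=[C:8]1F>>O=C1C=CC(=O)[C@H:7]2[C@H:1]3O[C@H:5]([C:2](Br)=[CH:4]3)[C@@:8]12F`. C1-C7 forms and C5-C8 forms, so a tricyclic product with an oxygen bridge results. Inside the old five-membered ring, C4-C2 rises to a double bond and C1-C4 and C2-C5 drop to single bonds, while in partner B C7-C8 drops to a single bond.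

The forecaster reasoned that partner A would be a reluctant four-carbon component, since it expected a cost for giving up the ring's cyclic stabilisation. It thought the bromine would damp the ring's nucleophilic character further. The forecaster judged partner B to be strongly activated, with two carbonyl groups next to the reacting double bond and a fluorine that should make the accepting orbital easier to reach. From an activated partner set against a deactivated one, it expected a barrier of middling height. On the geometry, the forecaster argued that the two substituted ends would be paired with each other, C5 next to the bromine-bearing carbon and C8 with its fluorine. It expected that pairing to be electronically mismatched, so that C5-C8 should stay clearly the longer contact and C1-C7 the shorter one. As for the position along the path, the forecaster pictured a saddle point roughly midway, and central was its word.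

Now we turn to the optimised exo saddle point, where the reacting atoms form a ring of six. We begin with the contact at the unsubstituted ends, and the structure shows C1-C7 measuring 2.05 Å at the transition state. Here the forecast of 2.15 Å for C1-C7 came out 0.10 Å too long, which counts as a hit. Next we look across the ring at the fluorine-bearing carbon, where we find C5-C8 measuring 2.11 Å. For this second distance, the forecast of 2.45 Å for C5-C8 came out 0.34 Å too long.

The motion over the top has a single imaginary frequency of 516i cm-1, and of the stretching of the two forming bonds in the imaginary mode, C1-C7 makes up 59%.

How far have the bonds come? A word on definitions before we answer: the charges are IAO charges and the bond orders are of Wiberg's kind, in the IAO basis, at B3LYP-D3(BJ)/def2-SVP. With that settled, C1-C7 has covered 50% of the way to its product bond order at the transition state, and C5-C8 has covered 46% of the way to its product bond order. On average the two forming bonds stand at 48% of their change in bond order. The blind forecast that the transition state would be central holds: this is a central transition state.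

We can also ask which way the electrons go. From the frontier orbitals, the gap from the HOMO of partner A to the LUMO of partner B at B3LYP-D3(BJ)/def2-SVP, 2.7 eV, is smaller than the gap from the HOMO of partner B to the LUMO of partner A at B3LYP-D3(BJ)/def2-SVP, 7.6 eV. At the saddle point itself, partner A has given up 0.19 e of charge at the transition state.

That leaves the energies, and we fix our convention once: what follows is electronic energy at ωB97M-V/def2-TZVP on geometries from B3LYP-D3(BJ)/def2-SVP in the gas phase wherever nothing else is named, with each barrier counted from the separated molecules. The product side comes with a -12.0 kcal/mol reaction energy in electronic energy between the separate, relaxed molecules of the two sides at ωB97M-V/def2-TZVP//B3LYP-D3(BJ)/def2-SVP in the gas phase. Does the surrounding medium matter for the climb? In the calculation, going from the gas phase to the SMD (solvation model based on density) continuum model of acetonitrile at B3LYP-D3(BJ)/def2-SVP, in electronic energy, moves the barrier, counted from the separated molecules, by 0.8 kcal/mol, which counts as about the same. The choice of functional is worth a glance too, and one of the alternatives yields a barrier in electronic energy above the separated molecules at M06-2X/def2-TZVP//B3LYP-D3(BJ)/def2-SVP in the gas phase that comes to 18.4 kcal/mol. At our reference method the calculation gives a barrier in electronic energy above the separated molecules at ωB97M-V/def2-TZVP//B3LYP-D3(BJ)/def2-SVP in the gas phase that comes to 17.3 kcal/mol. On that height, the blind forecast of 17.0 kcal/mol for the barrier in electronic energy above the separated molecules at ωB97M-V/def2-TZVP//B3LYP-D3(BJ)/def2-SVP in the gas phase came out 0.3 kcal/mol too low, which counts as a hit.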